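The groups at the reacting atoms can be read off the drawing, `CC(C)O[C:5](/[CH:6]=[CH:3]\[CH:9]=[CH:4]\C)=[C:8]=O>>CC(C)O[C:5]1=[CH:6][CH:3]=[CH:9][C@H:4](C)[C:8]1=O`. The step drawn here, read from left to right, is a six-electron ring closure of a dienylketene to a cyclohexa-2,4-dienone. The molecule on the left is an open chain. C8 is the ketene carbon: it bears the ketene oxygen and is double-bonded to C5. C5 bears the isopropoxy group and also links the ketene to the diene. C6, C3 and C9 each bear one hydrogen. At the other end of the chain, C4 bears a methyl group and one hydrogen. The new bond C8-C4 joins the two ends of the chain and closes a six-membered ring. C8-C5 drops to a single bond, C5-C6 rises to a double bond, C6-C3 drops to a single bond, C3-C9 rises to a double bond, and C9-C4 drops to a single bond. In the product, C8 is a ring ketone carbon, the isopropoxy group sits on a ring double bond at C5, and C4 is a stereocentre bearing its methyl group and hydrogen. Both barriers are electronic energies in the gas phase, counted from the reactant at its lowest located minimum, on geometries from B3LYP-D3(BJ)/def2-SVP. From M06-2X/def2-TZVP to ωB97M-V/def2-TZVP this step's barrier goes from 8.2 kcal/mol to 7.2 kcal/mol: by -1.0 kcal/mol. Computed alike, 127 steps of its class show a median move of -0.6 kcal/mol; eight of ten of those steps lie between -1.1 kcal/mol and -0.4 kcal/mol: this step lies inside that span. For a next step computed alike, put the ωB97M-V/def2-TZVP barrier at the M06-2X/def2-TZVP barrier plus the class's median, allowance 0.5 kcal/mol: the sum lay that near in eight of ten or more of the steps counted. On this step itself the barrier at M06-2X/def2-TZVP lies 1.0 kcal/mol from the one at ωB97M-V/def2-TZVP; the median added brings it to 7.6 kcal/mol, 0.4 kcal/mol away: within the allowance. This step belongs to the 127 steps counted.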